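What could the forecaster see? It had the drawn structures, the bonds that change, the level and the medium. It had no number from the calculation.

The step as drawn is `COC(=O)[C:7](=[CH2:4])[CH2:1][S@@:5](C)=[O:3]>>COC(=O)[C:7]([CH2:4][O:3][S:5]C)=[CH2:1]`.

As drawn, from left to right, this step is a [2,3]-sigmatropic rearrangement of an allylic sulfoxide or selenoxide (the Mislow-Evans type).

Which atoms are involved? In the reactant, S5 carries O3 and a methyl group and is joined to C1. C1 is joined to C7, which bears the ester group, and C7 is joined to C4 by a double bond. In the product, O3 links C4 to S5, and C1 has become the methylene end of the double bond. So C1-S5 breaks and C4-O3 forms, while C4-C7 and S5-O3 drop to single bonds and C7-C1 rises to a double bond.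

What should this cost? The forecaster pictured one cyclic motion of all these bonds. It reasoned that the ester group on C7 would withdraw electron density from the allyl fragment. That group should also stiffen the alkene and disfavour positive character at C1 as the carbon-sulfur bond stretched. The forecaster expected the weak carbon-sulfur bond and the nucleophilic oxygen to ease the ring closure. It judged that the barrier should lie somewhat above that of an unsubstituted allylic sulfoxide.

What should the transition state look like? The forecaster reasoned that the product would lie above the reactant, so the transition state should be balanced. It expected C1-S5 to be stretched past its normal value, and it expected C4-O3 to be still long and partly formed. The forecaster concluded that bond breaking and bond making should be equally advanced and that the transition state should be central.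

How long is the breaking bond? The reactant starts with C1-S5 at 1.88 Å at the reactant end of the path, and the saddle point in the calculation has C1-S5 at 2.36 Å at the transition state. The forecast of 2.45 Å for C1-S5 is 0.09 Å longer than the calculated value and counts as a hit.

And the new bond? The optimised product has C4-O3 at 1.43 Å at the product end of the path, and the saddle point has C4-O3 at 1.96 Å at the transition state. The forecast of 2.05 Å for C4-O3 is 0.09 Å longer than the calculated value and counts as a hit.

How high is the climb? The setting, unless another is named: free energy (harmonic, 1 M), M06-2X/def2-TZVP//B3LYP-D3(BJ)/def2-SVP, the gas phase, with a barrier measured from the reactant at its lowest located minimum. For the step as a whole, the calculation arrives at a 1.5 kcal/mol reaction energy at M06-2X/def2-TZVP//B3LYP-D3(BJ)/def2-SVP in the gas phase, in free energy (harmonic, 1 M), between the reactant and the product, each at its lowest located minimum. The climb itself comes out as a barrier of 23.0 kcal/mol at M06-2X/def2-TZVP//B3LYP-D3(BJ)/def2-SVP in the gas phase, in free energy (harmonic, 1 M), above the reactant at its lowest located minimum. The blind forecast of 24.0 kcal/mol for the barrier in free energy (harmonic, 1 M) above the reactant at its lowest located minimum at M06-2X/def2-TZVP//B3LYP-D3(BJ)/def2-SVP in the gas phase lies 1.0 kcal/mol over the calculated value and counts as a hit.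

Where does the charge sit? By bond order is meant the Wiberg bond order in the IAO basis, by charge the IAO charge, at B3LYP-D3(BJ)/def2-SVP. The sulfur starts as S5 with a charge of 1.04 e at the reactant end of the path and reaches S5 with a charge of 0.69 e at the transition state. The oxygen starts as O3 with a charge of -0.87 e at the reactant end of the path and reaches O3 with a charge of -0.67 e at the transition state.

How far have the bonds come at the saddle point? The two reacting bonds stand at a C4-O3 bond order of 0.43 and a C1-S5 bond order of 0.43. Within the allyl unit, the calculation has a C7-C1 bond order of 1.38 and a C4-C7 bond order of 1.38, and the sulfur-oxygen link shows an S5-O3 bond order of 1.13. C4-O3 has covered 43% of the way to its product bond order, and C1-S5 has covered 47% of the way to its product bond order. At the transition state, C1-S5 and C4-O3 are about equally far along, with a synchronicity of 0.96 at the transition state. The path has a single stage. The two forming and breaking bonds have made 45% of their change in bond order on average at the transition state. The blind forecast that the transition state would be central holds: the transition state is central.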